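Let us start with what stands on the board. The reactant `Clc1ccccc1[C:8](/[CH:3]=[CH:1]\[CH:9]=[CH2:5])=[CH2:6]` is an open chain of six carbons that carries three double bonds, C6 to C8, C3 to C1 and C9 to C5. C8 bears the chlorophenyl group, with the chlorine next to the point of attachment. C6 and C5 are the two methylene ends, and the middle double bond is drawn with its two chain arms on the same side. The product `Clc1ccccc1[C:8]1=[CH:3][CH:1]=[CH:9][CH2:5][CH2:6]1` has a six-membered ring, so the chain closes on itself.

We read the bonds off one by one. C5-C6 forms. C9-C1 rises to a double bond, and C3-C8 rises to a double bond. C5-C9 drops to a single bond, C1-C3 drops to a single bond, and C8-C6 drops to a single bond. The aryl group stays on C8 throughout, now on a ring carbon beside the new methylene pair.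

How high is the barrier for this closure, and how does that number depend on the level at which we ask for it? For the convention, what follows is electronic energy at B3LYP-D3(BJ)/def2-SVP in the gas phase wherever nothing else is named, with each barrier counted from the reactant at its lowest located minimum. The saddle point and both minima were optimised there, and every other level is a single point on those structures.

For the climb we write up that with the saddle point and the minima on both sides kept as optimised at B3LYP-D3(BJ)/def2-SVP, the barrier in electronic energy above the reactant at its lowest located minimum in the gas phase comes to 25.6 kcal/mol at B3LYP-D3(BJ)/def2-SVP, 25.3 kcal/mol at B3LYP/6-31G(d), 25.7 kcal/mol at B3LYP/def2-SVP, 27.8 kcal/mol at M06-2X/6-311+G(d,p), 26.4 kcal/mol at M06-2X/6-31G(d) and 24.8 kcal/mol at PBE0-D3(BJ)/def2-TZVP.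

Next the reaction energies, in the same order. The geometry's own level has a -20.5 kcal/mol reaction energy in electronic energy between the separate, relaxed molecules of the two sides at B3LYP-D3(BJ)/def2-SVP in the gas phase. Beside it we write a -20.6 kcal/mol reaction energy in electronic energy between the separate, relaxed molecules of the two sides at B3LYP/6-31G(d)//B3LYP-D3(BJ)/def2-SVP in the gas phase. Then comes a -20.9 kcal/mol reaction energy in electronic energy between the separate, relaxed molecules of the two sides at B3LYP/def2-SVP//B3LYP-D3(BJ)/def2-SVP in the gas phase. The next line is a -21.4 kcal/mol reaction energy in electronic energy between the separate, relaxed molecules of the two sides at M06-2X/6-311+G(d,p)//B3LYP-D3(BJ)/def2-SVP in the gas phase. Under it stands a -24.3 kcal/mol reaction energy in electronic energy between the separate, relaxed molecules of the two sides at M06-2X/6-31G(d)//B3LYP-D3(BJ)/def2-SVP in the gas phase. The remaining entry is a -23.4 kcal/mol reaction energy in electronic energy between the separate, relaxed molecules of the two sides at PBE0-D3(BJ)/def2-TZVP//B3LYP-D3(BJ)/def2-SVP in the gas phase.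

Now the shifts against the geometry's own level. In electronic energy in the gas phase, the change from B3LYP-D3(BJ)/def2-SVP to B3LYP/6-31G(d)//B3LYP-D3(BJ)/def2-SVP moves the barrier, counted from the reactant at its lowest located minimum, by 0.3 kcal/mol, which counts as about the same. As for the dispersion term, at B3LYP-D3(BJ)/def2-SVP, in electronic energy, the D3(BJ) dispersion term moves the barrier, counted from the reactant at its lowest located minimum, by 0.0 kcal/mol, which counts as about the same. In electronic energy in the gas phase, the change from B3LYP-D3(BJ)/def2-SVP to M06-2X/6-311+G(d,p)//B3LYP-D3(BJ)/def2-SVP raises the barrier, counted from the reactant at its lowest located minimum, by 2.1 kcal/mol. In electronic energy in the gas phase, the change from B3LYP-D3(BJ)/def2-SVP to M06-2X/6-31G(d)//B3LYP-D3(BJ)/def2-SVP moves the barrier, counted from the reactant at its lowest located minimum, by 0.8 kcal/mol, which counts as about the same. In electronic energy in the gas phase, the change from B3LYP-D3(BJ)/def2-SVP to PBE0-D3(BJ)/def2-TZVP//B3LYP-D3(BJ)/def2-SVP moves the barrier, counted from the reactant at its lowest located minimum, by 0.8 kcal/mol, which counts as about the same.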